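Two bonds are at issue in `CC(C)[N@@H+:8]([O-:7])[CH2:9]C>>CC(C)[NH:8][O:7][CH2:9]C`: C9-O7, to be made, and C9-N8, to be broken. Sorted by what happens to the bonds, this step stands with steps that start from one molecule, from a public data set, recomputed alike, in which likewise a carbon-oxygen bond forms and a carbon-nitrogen bond breaks. For the class it counts which bonds change and which of them share an atom, nothing else in the molecule; no member has more than 10 non-hydrogen atoms. The reactant, `C[CH2:9][N@H+:8]([O-:7])C(C)C`, is an overall neutral molecule that carries two formal charges: a positive one on N8 and a negative one on O7, which is bonded to N8 and to no other atom. N8 has four substituents: O7, one hydrogen, an isopropyl group and C9. As drawn, these four differ, and N8 is a stereocentre. C9 is a methylene carbon; beside its two hydrogens and N8 it bears a methyl group, and with that methyl group it makes up the ethyl group on N8. The two bonds share C9, so the ethyl group passes from N8 to O7, two atoms bonded to each other. The product, `C[CH2:9][O:7][NH:8]C(C)C`, has C9-O7 as its new bond. O7 now bears the ethyl group and N8 and has no formal charge; N8 now bears O7, one hydrogen and the isopropyl group, and is likewise uncharged. Electronic energies in the gas phase, barriers from the minimum at the reactant end of the path; both levels on geometries from B3LYP-D3(BJ)/def2-SVP. The barrier of this step: 60.6 kcal/mol at B3LYP-D3(BJ)/def2-SVP; 61.7 kcal/mol at ωB97M-V/def2-TZVP; the move, +1.1 kcal/mol. Among the 145 steps of its class computed alike the median move is +0.6 kcal/mol; between -2.4 kcal/mol and +2.8 kcal/mol lie eight of ten: this step lies inside that span. The class's median move, +0.6 kcal/mol, is smaller than the allowance, so it is the allowance that counts; the barrier at ωB97M-V/def2-TZVP of a next step computed alike is estimated by its barrier at B3LYP-D3(BJ)/def2-SVP with the class's median added, give or take 3.0 kcal/mol: the sum lay that near in eight of ten or more of the steps counted. This step's own barriers, 60.6 kcal/mol at B3LYP-D3(BJ)/def2-SVP and 61.7 kcal/mol at ωB97M-V/def2-TZVP, differ by 1.1 kcal/mol; the sum with the median, 61.2 kcal/mol, is 0.5 kcal/mol off, within the allowance. This step is itself among the 145 steps counted.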